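Between `[CH:8]#[N+:9][CH2-:1]` and `C1CC1[CH:5]=[CH2:2]` two carbon-carbon bonds have to be made, and the C2-C5 double bond has to drop to a single bond. The chain C8, N9, C1 offers two carbon ends. C8 carries one hydrogen and is triply bonded to N9, which holds a formal positive charge; C1 is a methylene carbon with a formal negative charge. The alkene offers C2, its methylene end, and C5, which bears the cyclopropyl ring. That ring stays as drawn on both sides of the reaction.

Two pairings are open. On path 1, `[CH:8]#[N+:9][CH2-:1].C1CC1[CH:5]=[CH2:2]>>C1CC1[C@@H:5]1[CH2:1][N:9]=[CH:8][CH2:2]1`, C8-C2 forms and C1-C5 forms, and the carbon with the cyclopropyl ring comes to lie beside C1 in `C1=NC[C@@H](C2CC2)C1`. On path 2, `[CH:8]#[N+:9][CH2-:1].C1CC1[CH:5]=[CH2:2]>>C1CC1[C@@H:5]1[CH:8]=[N:9][CH2:1][CH2:2]1`, C8-C5 forms and C1-C2 forms, and that carbon comes to lie beside C8, the carbon double-bonded to N9, in `C1=NCC[C@@H]1C1CC1`. Each product is a five-membered ring with one nitrogen and a cyclopropyl substituent. How far have the new bonds come at each transition state? How high is each barrier, and does either path stand apart from the other?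

The bonds are taken up here, and for them charges are IAO charges and bond orders are Wiberg bond orders in the IAO basis, at B3LYP-D3(BJ)/def2-SVP. Where do the two saddle points stand on their paths? The transition state is early in both paths. Which of C8-C2 and C1-C5 has come further on path 1? At the transition state of path 1, C8-C2 and C1-C5 are about equally far along. Path 2 gets that question too, for C1-C2 and C8-C5: at the transition state of path 2, C1-C2 and C8-C5 are about equally far along.

Now the heights of the two saddle points. Energies are given in electronic energy at ωB97M-V/def2-TZVP//B3LYP-D3(BJ)/def2-SVP in the gas phase and a barrier is counted from the separated molecules, unless something else is named. In the calculation, the barrier in electronic energy above the separated molecules at ωB97M-V/def2-TZVP//B3LYP-D3(BJ)/def2-SVP in the gas phase on path 1, 8.8 kcal/mol, and that on path 2, 8.5 kcal/mol, are about the same. Set side by side, the barrier in electronic energy above the separated molecules at ωB97M-V/def2-TZVP//B3LYP-D3(BJ)/def2-SVP in the gas phase of path 2 and that of path 1 lie 0.3 kcal/mol apart, which counts as about the same.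

Can one path be named over the other? Path 2 and path 1 lie too close to name a winner.

What do the two saddle points show beyond their heights? The two paths are about the same in the mean share of their change in bond order that the two forming bonds have made, the charge on C8, the charge on C1 and the synchronicity, all at the transition state. The alkene carbons remain to be looked at, each of them paired with a different end of the chain on each path. On path 1, where C5 meets C1 and C2 meets C8, the calculation has -0.16 e on C5 at the transition state of path 1 and -0.29 e on C2. On path 2, where C5 meets C8 and C2 meets C1, the optimised structure carries -0.12 e on C5 at the transition state of path 2 and -0.33 e on C2.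

And the products? The two rings differ in the place of the cyclopropyl group, and for them the reaction energy in electronic energy between the separate, relaxed molecules of the two sides at ωB97M-V/def2-TZVP//B3LYP-D3(BJ)/def2-SVP in the gas phase on path 1, -75.7 kcal/mol, and that on path 2, -75.4 kcal/mol, are about the same.

A second pair of barriers stands beside the ones above, and the barrier in electronic energy above the separated molecules at B3LYP-D3(BJ)/def2-SVP in the gas phase on path 1, 6.2 kcal/mol, and that on path 2, 6.1 kcal/mol, are about the same.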